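Three bonds have to be made or broken in `[H]/N=[C:5](\[NH:1][C:3]#N)[NH:9]N>>N#[C:3][NH:9]N.N=[C:5]=[NH:1]`: N9-C3 forms, while N1-C3 and N9-C5 break. N1-C5 rises to a double bond. Read off the drawing, C3, the carbon of the cyano group, starts on N1 and ends on N9. C5 keeps N1 and its other nitrogen. One molecule goes in and two come out. In the calculation, the reacting atoms form a ring of four atoms at the saddle point.

What has to be known before any barrier is quoted? Where the structures come from. The saddle point and the minima on both sides were optimised at B3LYP-D3(BJ)/def2-SVP, and each other level named here is a single point on those geometries. That leaves open questions. What does each level give for the barrier? What does each give for the reaction energy? How far does each barrier stand from the one at the geometry's own level? Barriers are counted from the minimum at the reactant end of the path; unless something else is named they are given in electronic energy, in the gas phase, at B3LYP-D3(BJ)/def2-SVP.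

The number to start from is a 58.5 kcal/mol barrier in electronic energy above the minimum at the reactant end of the path at B3LYP-D3(BJ)/def2-SVP in the gas phase. Is that number tied to its level? The next single point assigns the step a 58.8 kcal/mol barrier in electronic energy above the minimum at the reactant end of the path at B3LYP/def2-SVP//B3LYP-D3(BJ)/def2-SVP in the gas phase. Another gives a 59.1 kcal/mol barrier in electronic energy above the minimum at the reactant end of the path at M06-2X/def2-TZVP//B3LYP-D3(BJ)/def2-SVP in the gas phase. The remaining one gives a 57.6 kcal/mol barrier in electronic energy above the minimum at the reactant end of the path at ωB97M-V/def2-TZVP//B3LYP-D3(BJ)/def2-SVP in the gas phase.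

A sceptic also asks about the far end of the path. The calculation starts here from a reaction energy of 12.8 kcal/mol in electronic energy between the minima at the two ends of the path at B3LYP-D3(BJ)/def2-SVP in the gas phase. Next comes a reaction energy of 11.6 kcal/mol in electronic energy between the minima at the two ends of the path at B3LYP/def2-SVP//B3LYP-D3(BJ)/def2-SVP in the gas phase. The step then carries a reaction energy of 13.0 kcal/mol in electronic energy between the minima at the two ends of the path at M06-2X/def2-TZVP//B3LYP-D3(BJ)/def2-SVP in the gas phase. The list closes with a reaction energy of 12.6 kcal/mol in electronic energy between the minima at the two ends of the path at ωB97M-V/def2-TZVP//B3LYP-D3(BJ)/def2-SVP in the gas phase.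

Now the size of each shift in the barrier, in the same order. What does the dispersion term do? At B3LYP-D3(BJ)/def2-SVP, in electronic energy, the D3(BJ) dispersion term moves the barrier, counted from the minimum at the reactant end of the path, by 0.4 kcal/mol, which counts as about the same. And the next single point? In electronic energy in the gas phase, the change from B3LYP-D3(BJ)/def2-SVP to M06-2X/def2-TZVP//B3LYP-D3(BJ)/def2-SVP moves the barrier, counted from the minimum at the reactant end of the path, by 0.6 kcal/mol, which counts as about the same. And the remaining one? In electronic energy in the gas phase, the change from B3LYP-D3(BJ)/def2-SVP to ωB97M-V/def2-TZVP//B3LYP-D3(BJ)/def2-SVP moves the barrier, counted from the minimum at the reactant end of the path, by 0.9 kcal/mol, which counts as about the same.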